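Notes on one step, `C/[C:1](N)=[N:4]\[C@H:8](N)[N:2](C)C>>C[C@@:1](N)(/[N:4]=[CH:8]/N)[N:2](C)C`. What the drawing shows: C1 is the carbon of a carbon-nitrogen double bond to N4, and it carries a methyl group and an amino group. N4 is singly bonded to C8. C8 carries a hydrogen, an amino group and the dimethylamino nitrogen N2. In the product `C[N:2](C)[C@:1](C)(N)/[N:4]=[CH:8]/N` the dimethylamino group sits on C1, which now has four single bonds, and the double bond is drawn between N4 and C8.

The bookkeeping is short. N2-C1 forms. C8-N2 breaks. C1-N4 drops to a single bond. C8-N4 rises to a double bond. The reacting atoms C1, N4, C8 and N2 make a ring of four atoms at the transition state, with N2 between the two carbons.

What would one expect from the structures alone? The forecaster pictured a tight four-membered arrangement and reasoned that the angles at N2 and N4 should make it costly. It thought that the amino group on C8 could push electron density toward C8 as the dimethylamino group departs, which should ease the shift. The forecaster argued that the amino and methyl groups on C1 would make that carbon reluctant toward attack by N2. For the geometry, the forecaster expected two long partial bonds of similar length. It reasoned that the lone pair of N2 should come close to C1 before the aminal bond gives way, so the forming bond was expected to be the shorter one and the further along.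

Now the saddle point itself. For the geometry the calculation gives lengths of 2.18 Å for N2-C1 and 2.14 Å for C8-N2 at the transition state. On the forming bond: the forecast of 1.97 Å for N2-C1 is 0.21 Å shorter than the calculated value. On the breaking bond: the forecast of 2.03 Å for C8-N2 is 0.11 Å shorter than the calculated value and counts as a hit.

How far has each bond come? A definition is needed here: by bond order is meant the Wiberg bond order in the IAO basis, by charge the IAO charge, at B3LYP-D3(BJ)/def2-SVP on the data set's geometries. The calculation gives N2-C1 with a bond order of 0.33 at the transition state and C8-N2 with a bond order of 0.36. As shares of the change: N2-C1 has made 34% of its change in bond order, and C8-N2 has made 66% of its change in bond order. On the two changing bonds: the blind forecast that N2-C1 would be further along than C8-N2 at the transition state does not hold: at the transition state, N2-C1 is less advanced than C8-N2. The two bonds at N4 come out as C1-N4 with a bond order of 1.28 at the transition state and C8-N4 with a bond order of 1.33. Which side does the saddle point look like? By the calculation, on average the two forming and breaking bonds stand at 50% of their change in bond order, and the transition state is central. The spread among the bonds is expressed by a synchronicity of 0.68 at the transition state.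

Where does the charge sit in the four-membered ring? The calculation puts -0.40 e on N2 at the transition state, with 0.35 e on C1 and 0.20 e on C8.

Only now the energies. Convention for these notes: energies are given in electronic energy at B3LYP-D3/TZVP in the gas phase, unless something else is named, and a barrier is counted from the reactant as the data set optimised it on its own. The RGD1 data set reports no path followed from this saddle point at a DFT level; it assigned the saddle point to this reaction with a trained classifier; the energies, at B3LYP-D3/TZVP, are the set's own, and the bond orders and charges are ours, at B3LYP-D3(BJ)/def2-SVP on the set's geometries. How high is the climb? The calculation gives a barrier in electronic energy at B3LYP-D3/TZVP in the gas phase (above the reactant as the data set optimised it on its own) that comes to 45.4 kcal/mol. On the height: the blind forecast of 34.0 kcal/mol for the barrier in electronic energy at B3LYP-D3/TZVP in the gas phase (above the reactant as the data set optimised it on its own) lies 11.4 kcal/mol under the calculated value. How do the two sides compare? The calculation gives a reaction energy in electronic energy at B3LYP-D3/TZVP in the gas phase (between the molecules of the two sides, each as the data set optimised it on its own) that comes to 5.8 kcal/mol. For the way back the calculation gives a reverse barrier in electronic energy at B3LYP-D3/TZVP in the gas phase (above the product as the data set optimised it on its own) that comes to 39.6 kcal/mol.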